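Start with the groups that sit on the reacting atoms, as you can read them off `Br[C:5]#[N+:2][O-:9].CN(C)C(=O)[C:1]#[N:7]>>CN(C)C(=O)[c:1]1[o:9][n:2][c:5](Br)[n:7]1`. As drawn, from left to right, this step is a 1,3-dipolar cycloaddition of a nitrile oxide to a nitrile. What are the two molecules? In `Br[C:5]#[N+:2][O-:9]`, the nitrile oxide, a bromine atom stands on C5, C5 is triply bonded to N2, and N2 carries O9. The formal charges belong to this end of the molecule: plus on N2, minus on O9. So the reacting unit here is a chain of three atoms, C5, N2 and O9, with bromine as its one substituent, on the carbon end. And the partner? In `CN(C)C(=O)[C:1]#[N:7]`, the nitrile, C1 is triply bonded to N7. C1 also carries the carbonyl carbon of a dimethylamide group, and N7 bears no substituent.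

Which bonds must change? Read across the labels. The carbon end of the chain meets the nitrogen of the nitrile: C5-N7 forms. The oxygen end meets the nitrile carbon: O9-C1 forms. That pairing puts the bromine-bearing carbon on N7 and the oxygen on the carbon that holds the dimethylamide group. Two bonds form, then, each joining one atom of the chain to one atom of the nitrile. C5-N2, triple as drawn, drops to a double bond. N7-C1, also triple as drawn, drops to a double bond.

What is new in `CN(C)C(=O)[c:1]1[o:9][n:2][c:5](Br)[n:7]1`? A five-membered ring of O9, N2, C5, N7 and C1, closed by those two new bonds. The formal charges of N2 and O9 are gone. C5 now bears the bromine, N2 and N7; C1 bears the dimethylamide carbonyl, N7 and O9.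

Counted from the separated molecules: electronic energies, gas phase, geometries from B3LYP-D3(BJ)/def2-SVP throughout. From M06-2X/def2-TZVP to ωB97M-V/def2-TZVP this step's barrier goes from 14.1 kcal/mol to 10.7 kcal/mol: by -3.4 kcal/mol. For that change the class's median is -2.9 kcal/mol over 32 steps computed alike; eight of ten lie between -3.2 kcal/mol and -2.4 kcal/mol; this step lies under the lower end of that span. Add the class's median to a barrier at M06-2X/def2-TZVP: in eight of ten or more of these steps the sum lay within 0.5 kcal/mol of the barrier at ωB97M-V/def2-TZVP; on a next step of the class allow for as much. For this step the sum is 11.2 kcal/mol and the barrier at ωB97M-V/def2-TZVP 10.7 kcal/mol: 0.5 kcal/mol apart, within the allowance; the allowance is the longer of the span's two sides, so a step beyond the span's nearer end can still lie within the allowance; taken as it is, the barrier at M06-2X/def2-TZVP misses that at ωB97M-V/def2-TZVP by 3.4 kcal/mol; this step is itself among the 32 steps counted.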